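In `C/[CH:9]=[CH:8]/[CH2:1][O:6][C:3]#[N:7]>>C[C@@H:9]([CH:8]=[CH2:1])[N:7]=[C:3]=[O:6]`, the bond to make is N7-C9 and the bond to break is O6-C1. As drawn, from left to right, this step is a [3,3]-sigmatropic rearrangement of an allylic cyanate or thiocyanate to an isocyanate or isothiocyanate. Here the starting material, `C/[CH:9]=[CH:8]/[CH2:1][O:6][C:3]#[N:7]`, is an open chain of four carbons with a cyanate group at one end. Reading along it, a methyl group is attached to C9, which also carries one hydrogen. C9 is double-bonded to C8, which carries one hydrogen, and this double bond is drawn trans. C8 is joined to C1, a methylene carbon, and C1 holds O6. O6 links C1 to C3, the carbon of the cyano group, and C3 is triple-bonded to N7, which carries nothing else. So the allylic part runs C1, C8, C9, and the cyanate part runs O6, C3, N7. Beyond hydrogens, the methyl group on C9 is the one substituent on the reacting atoms, and no formal charge is drawn on either side. N7 forms its new bond at C9, the end of the allylic part that carries the methyl group, and O6 is lost from the opposite end, C1. The other four bonds change as well: C3-O6 rises to a double bond, N7-C3 drops from a triple to a double bond, C8-C9 drops to a single bond, and C1-C8 rises to a double bond. At the saddle point the reacting atoms O6, C1, C8, C9, N7 and C3 form a ring of six atoms. The product, `[CH2:1]=[CH:8][C@H:9](C)[N:7]=[C:3]=[O:6]`, has the nitrogen of an isocyanate group on C9, which now bears four different groups and is drawn with one defined configuration, and a new terminal double bond between C8 and C1. Both barriers are electronic energies in the gas phase, counted from the reactant at its lowest located minimum, on geometries from B3LYP-D3(BJ)/def2-SVP. This step's barrier is 20.1 kcal/mol at M06-2X/def2-TZVP and 17.5 kcal/mol at ωB97M-V/def2-TZVP: it moves by -2.6 kcal/mol. Its class, 165 steps computed alike, has a median of -2.2 kcal/mol for that change, with eight of ten from -2.8 kcal/mol to -1.1 kcal/mol: this step lies inside that span. In eight of ten or more of these steps the class's median, added to the barrier at M06-2X/def2-TZVP, gave the barrier at ωB97M-V/def2-TZVP to within 1.1 kcal/mol: on a next step of the class computed alike allow for that much. Held against this step: the sum, 17.9 kcal/mol, lies 0.4 kcal/mol from the barrier at ωB97M-V/def2-TZVP, 17.5 kcal/mol: inside the allowance.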